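Which bonds have to be made and broken in `C[C@@H]1C[C@:2]2(C)[N:9]=[N:6][C@H:8]1[N:7]=[N:4]2>>C[C@@H]1C[C:2](C)=[N:9][N:6]=[CH:8]1.[N:7]#[N:4]`? Two bonds break, C2-N4 and N7-C8, and no bond forms between atoms that stood apart. The remaining changes are changes of order: C2-N9 rises to a double bond, C8-N6 rises to a double bond, N6-N9 drops to a single bond, and N4-N7 rises to a triple bond.

What does the reactant look like? It is a bicycle with two bridgeheads, C2 and C8, joined by three bridges of two atoms each. One bridge is N9 and N6, held by a double bond. A second is N7 and N4, also held by a double bond. The third is a methylene carbon attached to C2 and a methine carbon attached to C8. C2 carries a methyl group, C8 carries a hydrogen, and the methine carbon carries a second methyl group.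

Where in this frame does the change take place? C2, N9, N6, C8, N7 and N4 form one six-membered ring of the reactant, and every changing bond lies in this ring. The methylene carbon, the methine carbon and both methyl groups take part in none of these changes.

What comes out? One molecule gives two. The bridge of N7 and N4 leaves as `N#N`. What stays behind is `C[C:2]1=[N:9][N:6]=[CH:8][C@H](C)C1`, a ring of six atoms: C2, N9, N6, C8, the methine carbon and the methylene carbon. In this ring C2 is doubly bonded to N9, C8 is doubly bonded to N6, and a single bond joins N9 to N6.

How high is the barrier on the way from the bicycle to these two molecules?

Each number in a solvent rests on single points at the gas-phase geometries, in electronic energy at B3LYP-D3(BJ)/def2-SVP, and is set against the gas phase; the barrier is counted from the minimum at the reactant end of the path; up to 0.5 kcal/mol counts as about the same. The calculation finds a barrier of 9.9 kcal/mol in the gas phase.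

C2 bears a methyl group and C8 a hydrogen, so the two bridgeheads differ as drawn.

In the conductor-like model acetonitrile leaves the barrier unchanged to the tenth of a kcal/mol and toluene raises it by 0.1 kcal/mol: both count as about the same as in the gas phase. In SMD acetonitrile raises the barrier by 0.4 kcal/mol and toluene raises it by 0.3 kcal/mol: both count as about the same as in the gas phase. For each solvent the two continuum models, the conductor-like one and SMD, give barriers within 0.5 kcal/mol of each other.

By charge is meant the IAO charge. The labelled atoms are the two bridgehead carbons C2 and C8 and the four nitrogens N4, N6, N7 and N9 of the two nitrogen bridges: C2-N4 and N7-C8 break, C2-N9 and C8-N6 rise to double bonds, N6-N9 drops to a single bond, and N4-N7 rises to a triple bond. At the transition state the labelled atoms bear about as much charge, signs aside, as at the reactant end of the path. Take 100 steps computed alike whose labelled atoms bear about as much charge, signs aside, at the transition state: acetonitrile in the conductor-like model lowers the barrier in 51 of them, leaves it about the same in 33 and raises it in 16; this step is among the 33 with about the same barrier; in SMD acetonitrile leaves this step's barrier about the same.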